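What barrier does the calculation give for the step `Fc1ccccc1[C:5](=[CH2:1])[N-:3][N+:4]#[C:8]c1ccccc1>>Fc1ccccc1[C:5]1=[N:3][N:4]=[C:8](c2ccccc2)[CH2:1]1`, and how far does that barrier differ from one level of theory to the next?

C5 carries an ortho-fluorophenyl ring. It is joined by a double bond to the methylene end C1 and by a single bond to N3, which bears a formal negative charge. N3 is bonded to N4, which bears a formal positive charge and is joined by a triple bond to C8. C8 carries a plain phenyl ring. The chain C1, C5, N3, N4, C8 has two unbonded ends, and the product joins them: C8-C1 forms. The product holds a five-membered ring. As drawn, N3-C5 rises to a double bond and C5-C1 drops to a single bond, while C8-N4 is a triple bond in the reactant and a double bond in the product.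

As drawn, from left to right, this step is a 1,5-electrocyclisation of an N-vinyl nitrile imine.

The saddle point and the minima on both sides were optimised at B3LYP-D3(BJ)/def2-SVP in the gas phase, and every other level is a single point on those structures. How high is the barrier at each level? What reaction energy goes with it? How large is each shift against the level of the optimisation?

Energies are given in electronic energy at B3LYP-D3(BJ)/def2-SVP in the gas phase, unless something else is named, and a barrier is counted from the reactant at its lowest located minimum.

The step faces a barrier in electronic energy above the reactant at its lowest located minimum at B3LYP-D3(BJ)/def2-SVP in the gas phase that comes to 15.9 kcal/mol. The first single point gives a barrier in electronic energy above the reactant at its lowest located minimum at B3LYP/def2-SVP//B3LYP-D3(BJ)/def2-SVP in the gas phase that comes to 17.8 kcal/mol. The second brings a barrier in electronic energy above the reactant at its lowest located minimum at B3LYP/6-31G(d)//B3LYP-D3(BJ)/def2-SVP in the gas phase that comes to 14.9 kcal/mol.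

Now the energy of the whole step, from the open chain to the ring. The calculation assigns it a -43.9 kcal/mol reaction energy in electronic energy between the separate, relaxed molecules of the two sides at B3LYP-D3(BJ)/def2-SVP in the gas phase. The first single point assigns a -41.9 kcal/mol reaction energy in electronic energy between the separate, relaxed molecules of the two sides at B3LYP/def2-SVP//B3LYP-D3(BJ)/def2-SVP in the gas phase. The second brings a -46.8 kcal/mol reaction energy in electronic energy between the separate, relaxed molecules of the two sides at B3LYP/6-31G(d)//B3LYP-D3(BJ)/def2-SVP in the gas phase.

That leaves the shifts of the barrier, in the same order of levels. Going from B3LYP-D3(BJ)/def2-SVP to B3LYP/def2-SVP//B3LYP-D3(BJ)/def2-SVP, in electronic energy in the gas phase, raises the barrier, counted from the reactant at its lowest located minimum, by 1.9 kcal/mol. Going from B3LYP-D3(BJ)/def2-SVP to B3LYP/6-31G(d)//B3LYP-D3(BJ)/def2-SVP, in electronic energy in the gas phase, moves the barrier, counted from the reactant at its lowest located minimum, by 1.0 kcal/mol, which counts as about the same. Outside that comparison, ωB97M-V/def2-TZVP, which benchmarks usually find more accurate, gives this step a reaction energy of -54.5 kcal/mol on the same geometries. ωB97M-V/def2-TZVP also gives this step a barrier of 12.4 kcal/mol, though there it is not clearly the better level.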